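Student: When somebody quotes the barrier of this rearrangement, which number do they mean?

Start with the drawn reactant, `C[Si](C)(C)O[C@H:4]([O:5][CH:8]=[CH2:2])[CH:1]=[CH2:6]`. C4 carries a trimethylsiloxy group, the vinyl group made of C1 and C6, and the ether oxygen O5. O5 in turn bears a second vinyl group, C8 with its methylene end C2. In the product `C[Si](C)(C)O/[CH:4]=[CH:1]/[CH2:6][CH2:2][CH:8]=[O:5]` the C2-C6 bond forms and the O5-C4 bond breaks. C8-O5 rises to a double bond, and C4-C1 rises to a double bond as well. C2-C8 drops to a single bond, and so does C1-C6. The reacting atoms form a ring of six atoms at the transition state, in a chair shape.

The forecaster reasoned that the oxygen substituent on C4 would ease the loosening of the breaking bond. It therefore expected a barrier somewhat under that of an unsubstituted parent. The forecaster argued that turning the vinyl ether into an aldehyde should release energy, and that the new carbon-carbon bond and the silyl enol ether would add to this.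

Now a convention is needed: what follows is electronic energy at ωB97M-V/def2-TZVP on geometries from B3LYP-D3(BJ)/def2-SVP in the gas phase wherever nothing else is named, with each barrier counted from the reactant at its lowest located minimum. For the chair saddle point the calculation gives a 28.4 kcal/mol barrier in electronic energy above the reactant at its lowest located minimum at ωB97M-V/def2-TZVP//B3LYP-D3(BJ)/def2-SVP in the gas phase. On the height of the climb, the blind forecast of 25.0 kcal/mol for the barrier in electronic energy above the reactant at its lowest located minimum at ωB97M-V/def2-TZVP//B3LYP-D3(BJ)/def2-SVP in the gas phase lies 3.4 kcal/mol under the calculated value. The blind forecast of -19.0 kcal/mol for the reaction energy in electronic energy between the separate, relaxed molecules of the two sides at ωB97M-V/def2-TZVP//B3LYP-D3(BJ)/def2-SVP in the gas phase lies 3.9 kcal/mol under the calculated value.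

Next, the kind of energy. Adding vibrational terms, going from electronic energy to electronic energy with zero-point energy at B3LYP-D3(BJ)/def2-SVP in the gas phase lowers the barrier, counted from the reactant at its lowest located minimum, by 1.3 kcal/mol. As for the enthalpy, going from electronic energy to enthalpy at B3LYP-D3(BJ)/def2-SVP in the gas phase lowers the barrier, counted from the reactant at its lowest located minimum, by 1.7 kcal/mol. With entropy included, the result is a 28.2 kcal/mol barrier in free energy (harmonic, 1 M) above the reactant at its lowest located minimum at ωB97M-V/def2-TZVP//B3LYP-D3(BJ)/def2-SVP in the gas phase. In the treatment of low modes after Grimme, each vibration's entropy lies between that of a harmonic oscillator and that of a free rotor, closer to the rotor the softer the vibration, while zero-point energy and enthalpy stay harmonic. Treated that way, the saddle point has a 27.9 kcal/mol barrier in free energy (low modes after Grimme, 1 M) above the reactant at its lowest located minimum at ωB97M-V/def2-TZVP//B3LYP-D3(BJ)/def2-SVP in the gas phase.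

Then the level of theory: on the geometries optimised at B3LYP-D3(BJ)/def2-SVP, the saddle point's and those of the minima on both sides, the barrier in electronic energy above the reactant at its lowest located minimum in the gas phase comes to 21.2 kcal/mol at B3LYP-D3(BJ)/def2-SVP, 28.6 kcal/mol at M06-2X/6-311+G(d,p), 30.0 kcal/mol at M06-2X/6-31G(d), 26.7 kcal/mol at ωB97X-D/6-311+G(d,p) and 28.4 kcal/mol at ωB97M-V/def2-TZVP. Finally the medium: going from the gas phase to the SMD (solvation model based on density) continuum model of acetonitrile at B3LYP-D3(BJ)/def2-SVP, in electronic energy, moves the barrier, counted from the reactant at its lowest located minimum, by 0.7 kcal/mol, which counts as about the same. For the other solvent, going from the gas phase to the SMD (solvation model based on density) continuum model of toluene at B3LYP-D3(BJ)/def2-SVP, in electronic energy, moves the barrier, counted from the reactant at its lowest located minimum, by 0.4 kcal/mol, which counts as about the same.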